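`CC(C)(O[Si](C)(C)C)[CH:7]=[O+:3][BH3-:8]`

The bond to be made is H8-C7 and the bond to be broken is B8-H8, in the reaction `CC(C)(O[Si](C)(C)C)[CH:7]=[O+:3][BH3-:8]>>CC(C)(O[Si](C)(C)C)[CH2:7][O:3][BH2:8]`.

As drawn, from left to right, this step is a hydride shift from boron to carbon in the Lewis adduct of a borane and a carbonyl compound.

What is the molecule on the left? It is one neutral adduct with two formal charges: O3 bears a positive charge and B8 a negative one. B8 carries H8 and two further hydrogens, and its remaining bond goes to O3. O3 is joined to C7 by a double bond.

What sits at C7? C7 carries one hydrogen and a carbon that bears two methyl groups and an oxygen. That oxygen carries a trimethylsilyl group, a silicon with three methyl groups.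

What stands on the right? One molecule again, with no formal charge on any atom. C7 has two hydrogens, the former H8 and the one it carried on the left, and is a methylene carbon. C7-O3 drops to a single bond. O3 has two single bonds, to C7 and to B8. B8 has three bonds, to O3 and to two hydrogens.

The geometries come from B3LYP-D3(BJ)/def2-SVP and stay the same at both levels; by reaction energy is meant the difference between the reactant and the product, each at its lowest located minimum; all energies are electronic energies in the gas phase.

This step's reaction energy is -42.2 kcal/mol at M06-2X/def2-TZVP and -39.7 kcal/mol at ωB97M-V/def2-TZVP, a shift of +2.5 kcal/mol.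

For this class (253 counted steps), shifts run from +1.8 kcal/mol to +2.6 kcal/mol in eight cases of ten, with a median of +2.2 kcal/mol; among those counted, this step lies inside that span.

Given a further step of the class, add 2.2 kcal/mol to the value at M06-2X/def2-TZVP, and the result estimates its reaction energy at ωB97M-V/def2-TZVP; the margin is 0.4 kcal/mol (how far the span above reaches from its median); such a margin covers the move from one level to the other and says nothing of the error left at the second.

Applied to this step, the rule turns -42.2 kcal/mol into -40.0 kcal/mol (plus 2.2 kcal/mol); at ωB97M-V/def2-TZVP the calculation gives -39.7 kcal/mol, 0.3 kcal/mol away, inside the margin.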